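`o1nc(c(c1-c1ccc(cc1)F)Cl)C([NH:1][C@@H:6]1[CH2:3][CH2:4][CH2:2][C@H:8]([OH:7])[CH2:5]1)=O`

Look first at the saturated carbon ring, the part that moves: C6, C3, C4, C2, C8 and C5, joined in that order and closed by the bond from C5 back to C6. Here is the whole molecule: `o1nc(c(c1-c1ccc(cc1)F)Cl)C([NH:1][C@@H:6]1[CH2:3][CH2:4][CH2:2][C@H:8]([OH:7])[CH2:5]1)=O`. The energies and coordinates were computed with a neural network potential named OrbMol v2. Now read the ring's surroundings. C6 carries N1, the nitrogen of a secondary amide. The carbonyl of that amide leads to an isoxazole ring, whose chlorine-bearing carbon sits between the carbon holding the carbonyl and the carbon holding a fluorophenyl group. C8 carries O7, a plain hydroxyl. Between those substituted carbons lies C5, a methylene, while C3, C4 and C2 form the methylene arc on the other side. Keep your eye on the ring atoms; the amide and the aromatic rings are passengers, carried along on C6. Every bond stays in place, and the stereo marks at C6 and C8 stay as drawn. The step is a cyclohexane ring passing out of its chair. The drawing leaves the stance of the substituents open, so ask yourself: where do N1 and O7 point? In the chair, N1 on C6 is equatorial and O7 on C8 is equatorial. What shape does the ring take on leaving? A chair lies at the start and a twist-boat at the end. How deep is the puckering along the way? In the chair the ring's puckering amplitude is 0.57 Å, at the saddle point 0.60 Å, in the twist-boat 0.78 Å. And what does the journey cost? Energies are gas-phase electronic energy, measured from the starting minimum. The ring must climb an 11.4 kcal/mol barrier. One starting conformer underlies the barrier. Counted from the start, the final form is 6.1 kcal/mol higher. The potential was trained to match ωB97M-V in def2-TZVPD. The twist-boat is held in place by a return barrier of 5.3 kcal/mol. Other ways out of this chair, and the other chair, were not computed.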